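`C/[N+:7]([O-:5])=[CH:3]/C1CC1.FC(F)(F)C[C:2]#[CH:4]>>C[N:7]1[O:5][CH:4]=[C:2](CC(F)(F)F)[C@H:3]1C1CC1`

`C=C/[CH:3]=[N+:7](/C)[O-:5].FC(F)(F)C[C:2]#[CH:4]>>C=C[C@@H:3]1[N:7](C)[O:5][CH:4]=[C:2]1CC(F)(F)F`

Taken from left to right as drawn, the one reaction is a 1,3-dipolar cycloaddition of a nitrone to an alkyne and so is the other.

The same alkyne stands on the left-hand side of the cyclopropyl member and of the vinyl member: a triple bond C2-C4 whose atom C2 carries a methylene group bearing the trifluoromethyl group. The other molecule on that side, in each member, is a nitrone with a double bond C3-N7, a formal positive charge on N7 and a formal negative charge on O5. The right-hand side of each reaction is a single neutral molecule, built around a five-membered ring of the atoms N7, O5, C4, C2 and C3. Two bonds are new on that side, C3-C2 and O5-C4. No link between two atoms is gone from the drawing. C3-N7 stands there as a single bond and C2-C4 as a double bond. The one group that is changed is the group on C3, a cyclopropyl group in the cyclopropyl member and a vinyl group in the vinyl member. It sits directly on an atom whose bonds change, on both sides of the reaction: on the left-hand side at the carbon end of the double bond to N7, on the right-hand side at the ring carbon joined to N7 and C2.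

Either member's reaction energy is a difference between the separate, relaxed molecules of the two sides: right-hand side less left-hand side; the four numbers rest on the structures optimised at B3LYP-D3(BJ)/def2-SVP, on which the harmonic frequencies are computed at the same level; only the kind of energy changes; level and medium stay B3LYP-D3(BJ)/def2-SVP and the gas phase; reaction energies are ranked with their signs, the more negative being the lower, and not ranked at 1.0 kcal/mol or less apart; each free energy is that of ideal gases at 1 atm and 298.15 K; both reactions join two molecules into one; the entropy lost with the free motion of two molecules enters only the free energy, with a plus sign. For the reaction energy in electronic energy the calculation returns -51.8 kcal/mol for the cyclopropyl member and -45.6 kcal/mol for the vinyl member; the cyclopropyl member's reaction energy is the lower of the two, by 6.2 kcal/mol. The cyclopropyl member's reaction energy in free energy amounts to -33.9 kcal/mol, the vinyl member's to -28.8 kcal/mol; the two differ by 5.1 kcal/mol, with the cyclopropyl member the lower. On paper, the vinyl member's reaction forwards and the cyclopropyl member's backwards add up to an exchange, whose energy is the vinyl member's reaction energy less the cyclopropyl member's. The shifts from electronic energy to free energy are +17.9 kcal/mol (the cyclopropyl member) and +16.8 kcal/mol (the vinyl member); the difference between the two changes by 1.1 kcal/mol, from +6.2 kcal/mol to +5.1 kcal/mol. From 305 reactions of this class 299 pairs were formed and counted: this change of the kind of energy shifts a reaction energy by 16.8 kcal/mol and the difference within a pair by 0.5 kcal/mol, median sizes; in eight pairs out of ten the difference changes by at most 1.1 kcal/mol; ranking is possible in electronic energy for 191 pairs: in free energy the ranking comes out the same in 175, opposite in none, too close to call in 16; that count includes this pair. Given a further pair from this class, the difference in electronic energy is kept as the estimate in free energy, with 1.1 kcal/mol either way covering eight cases out of ten; in 175 of the 191 ranked pairs the lower member stays the same; single reaction energies are shifted at least twice as much, 16.8 kcal/mol against 0.5 kcal/mol in the median; the counts compare one setting with the other and give no verdict on the harmonic treatment. This pair: a change of 1.1 kcal/mol in the difference, within the 1.1 kcal/mol that covers eight pairs in ten; the ranking is the same both times: the cyclopropyl member lies lower in electronic energy and in free energy.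

How often such an estimate holds was counted on some computed cases of the class; for further cases it may hold less often.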